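Which groups sit on the reacting atoms as drawn? The step is `C[N:9]=[C:3]=Nc1cccc(C(F)(F)F)c1.C[C:2](=[O:1])[OH:7]>>C[NH:9]/[C:3](=N/c1cccc(C(F)(F)F)c1)[O:1][C:2](C)=[O:7]`. In the carbodiimide, C3 is the central carbon and carries two double bonds to nitrogen. One of these nitrogens is N9, which bears a methyl group. The other bears a phenyl ring with a trifluoromethyl group in the meta position. In the acid, C2 bears a methyl group, a double bond to O1 and a single bond to O7, and O7 carries the hydrogen H7.

As drawn, from left to right, this step is an addition of a carboxylic acid to a carbodiimide over a ring of six, giving the O-acylisourea.

Where does the hydrogen go? It passes from oxygen to nitrogen: O7-H7 breaks and N9-H7 forms. The receiving atom is the nitrogen with the methyl group, and the nitrogen with the phenyl ring takes no hydrogen.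

Which bonds between the heavy atoms change? C3-O1 forms, joining the carbonyl oxygen of the acid to the central carbon of the carbodiimide. N9-C3 drops to a single bond. O1-C2 drops to a single bond, and C2-O7 rises to a double bond. The two oxygens of the acid thus exchange their roles: the one that held the hydrogen becomes the carbonyl oxygen.

What is new in the product? O1 now bridges C3 and C2, which places an acetyl group on that oxygen, and N9 bears the former H7 beside its methyl group and C3.

Counted from the separated molecules: electronic energies, gas phase, geometries from B3LYP-D3(BJ)/def2-SVP throughout. 10.6 kcal/mol at M06-2X/def2-TZVP, 9.3 kcal/mol at ωB97M-V/def2-TZVP: this step's barrier moves by -1.3 kcal/mol between the two. In its class the 53 steps computed alike have a median move of -1.3 kcal/mol; eight of ten of those steps lie between -1.7 kcal/mol and -1.0 kcal/mol: this step lies inside that span. A next step of this class computed alike: its barrier at M06-2X/def2-TZVP plus the class's median, give or take 0.4 kcal/mol, is what to expect at ωB97M-V/def2-TZVP: it held in eight of ten or more of these steps. This step's own barriers, 10.6 kcal/mol at M06-2X/def2-TZVP and 9.3 kcal/mol at ωB97M-V/def2-TZVP, differ by 1.3 kcal/mol; the median puts the sum at 9.3 kcal/mol, a distance of 0.0 kcal/mol: within the allowance. The 53 steps counted include this step.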